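`c1coc([C:6](=[O:1])[SiH3:5])n1>>c1coc([C:6][O:1][SiH3:5])n1`

`c1ccc([C:6](=[O:1])[SiH3:5])cc1>>c1ccc([C:6][O:1][SiH3:5])cc1`

The pair shown is made of two reactions of a single class: from left to right as drawn, a 1,2-shift of silicon from carbon to oxygen in an acylsilane each time.

Both reactions begin with the same working end: a carbonyl, C6 double-bonded to O1, with a silyl group, silicon Si5 bearing three hydrogens, attached at C6. That is the left-hand side in the oxazol-2-yl member and in the phenyl member alike. On the right-hand side of each stands one molecule again, with the silicon now on oxygen: C6 is joined to O1, and O1 to Si5. The new bond is Si5-O1. Si5-C6 is lost. C6-O1 drops to a single bond, which leaves C6 with two bonds on the right-hand side, one to O1 and one to its ring. The one group changed is that ring. In the oxazol-2-yl member it is a five-membered ring holding oxygen and nitrogen, attached through the carbon between those two atoms; in the phenyl member it is a six-membered all-carbon ring. On both sides of both reactions, this group sits directly on C6, an atom whose bonds change.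

Lower means further towards the negative; at 1.0 kcal/mol or less apart, two reaction energies are too close to call; a reaction energy is, for both members, the difference between the reactant and the product, each at its lowest located minimum, left-hand side subtracted from right-hand side; reactants and products keep the structures optimised at B3LYP-D3(BJ)/def2-SVP, at whichever level their energy is computed; what is compared throughout is the electronic reaction energy in the gas phase.

The oxazol-2-yl member's reaction energy at B3LYP/def2-SVP amounts to 33.3 kcal/mol, the phenyl member's to 31.2 kcal/mol: the phenyl member is lower in reaction energy by 2.1 kcal/mol.

Taken at B3LYP-D3(BJ)/def2-SVP, the reaction energy is 34.6 kcal/mol in the oxazol-2-yl member's case and 32.9 kcal/mol in the phenyl member's, so that the phenyl member lies 1.7 kcal/mol lower.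

The difference, the phenyl member's reaction energy less the oxazol-2-yl member's, is what a formal exchange would cost or give: the phenyl member's reaction forwards together with the oxazol-2-yl member's backwards.

Between B3LYP/def2-SVP and B3LYP-D3(BJ)/def2-SVP the shifts in reaction energy are +1.3 kcal/mol for the oxazol-2-yl member, +1.7 kcal/mol for the phenyl member; the difference between the two changes by 0.4 kcal/mol, from -2.1 kcal/mol to -1.7 kcal/mol.

Within the class (98 counted pairs from 80 reactions), one reaction energy shifts by 2.1 kcal/mol and a pair's difference by 0.3 kcal/mol (median sizes); in eight pairs out of ten the difference changes by 0.5 kcal/mol at most; of 48 pairs with a lower member at B3LYP/def2-SVP, that member is still the lower at B3LYP-D3(BJ)/def2-SVP in 45, the other one in none, and the call is too close in 3; that count includes this pair.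

Looking ahead to the next pair of this class, take the difference as it stands at B3LYP/def2-SVP and use that value at B3LYP-D3(BJ)/def2-SVP: eight pairs out of ten stay within 0.5 kcal/mol; the lower member stays the lower in 45 of 48 pairs that can be ranked; the 0.3 kcal/mol of a difference compares with 2.1 kcal/mol for a reaction energy on its own: at least double; agreement between the two settings is counted; the accuracy of either level is a separate matter.

Carried over unchanged, this pair's difference would be off by 0.4 kcal/mol, within the 0.5 kcal/mol allowed; the phenyl member stays the lower member, at B3LYP/def2-SVP and at B3LYP-D3(BJ)/def2-SVP.

How often such an estimate holds was counted on some computed cases of the class; for further cases it may hold less often.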